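In `CC(=O)Oc1cccc([C:3]#[N+:9][S-:1])c1.C[CH:7]=[CH2:2]>>CC(=O)Oc1cccc([C:3]2=[N:9][S:1][C@H:7](C)[CH2:2]2)c1` the bonds to be made are C3-C2 and S1-C7. On the left, C3 carries the aromatic ring, which bears the ester group in the meta position, and C3 is joined to N9, which in turn carries S1. C7 carries the methyl group, and C2 is the methylene end of the alkene. Nothing is cut in two as drawn: C2-C7 drops to a single bond, and C3-N9, drawn triple on the left, is drawn double on the right. The formal charges on N9 and S1 are gone in the product, which carries a five-membered ring made of C3, N9, S1, C7 and C2. The step drawn here, read from left to right, is a 1,3-dipolar cycloaddition of a nitrile sulfide to an alkene.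

The saddle point comes from B3LYP-D3(BJ)/def2-SVP in gas phase, and so do the minima on both sides of it; every other level here is a single point on those structures. Two questions stay open. How high is the barrier at each level? And how far apart do the reaction energies lie from one level to the next? What follows is electronic energy at B3LYP-D3(BJ)/def2-SVP in the gas phase wherever nothing else is named, with each barrier counted from the separated molecules.

The first single point is B3LYP/6-31G(d), whose name carries another basis set and leaves out the dispersion term. Set against B3LYP-D3(BJ)/def2-SVP, B3LYP/6-31G(d)//B3LYP-D3(BJ)/def2-SVP raises the barrier, counted from the separated molecules, by 8.1 kcal/mol, both in electronic energy in the gas phase. The second is ωB97X-D/def2-SVP, whose name keeps the basis set of the geometry's level and carries another functional. Set against B3LYP-D3(BJ)/def2-SVP, ωB97X-D/def2-SVP//B3LYP-D3(BJ)/def2-SVP raises the barrier, counted from the separated molecules, by 3.8 kcal/mol, both in electronic energy in the gas phase.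

Turning from these shifts to the barriers of this one saddle point, keeping the structures of the saddle point and of the minima on both sides as B3LYP-D3(BJ)/def2-SVP gave them, the barrier in electronic energy above the separated molecules in the gas phase is 4.3 kcal/mol at B3LYP-D3(BJ)/def2-SVP, 12.4 kcal/mol at B3LYP/6-31G(d) and 8.1 kcal/mol at ωB97X-D/def2-SVP.

The reaction energy sets the product `CC(=O)Oc1cccc(C2=NS[C@H](C)C2)c1` against the two reactants `CC(=O)Oc1cccc(C#[N+][S-])c1` and `C=CC`, each relaxed on its own. Starting from the level that supplied the structures, the calculation arrives at a reaction energy in electronic energy between the separate, relaxed molecules of the two sides at B3LYP-D3(BJ)/def2-SVP in the gas phase that comes to -46.2 kcal/mol. The first single point brings a reaction energy in electronic energy between the separate, relaxed molecules of the two sides at B3LYP/6-31G(d)//B3LYP-D3(BJ)/def2-SVP in the gas phase that comes to -38.5 kcal/mol. The second single point brings a reaction energy in electronic energy between the separate, relaxed molecules of the two sides at ωB97X-D/def2-SVP//B3LYP-D3(BJ)/def2-SVP in the gas phase that comes to -53.1 kcal/mol.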